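`COC(=O)[C:4]1=[C:9](Br)[O:3][C:7](=[O:10])[C:5]1=[O:2]`

A: The reactant has a five-membered ring. Its atoms are C4, C9, O3, C7 and C5. The ester group sits on C4, bromine sits on C9, and O3 links C9 to the carbonyl carbon C7. C7 is bonded directly to C5, the second carbonyl carbon.

B: What does the step do to that ring?

A: The step as drawn is `COC(=O)[C:4]1=[C:9](Br)[O:3][C:7](=[O:10])[C:5]1=[O:2]>>COC(=O)[C:4]([C:9](Br)=[O:3])=[C:5]=[O:2].[C-:7]#[O+:10]`.

A: As drawn, from left to right, this step is a loss of carbon monoxide from a furan-2,3-dione to an alpha-oxoketene.

B: Which bonds change?

A: O3-C7 breaks and C7-C5 breaks. C7 leaves with O10 as carbon monoxide. C5-C4 rises to a double bond, C4-C9 drops to a single bond, and O3-C9 rises to a double bond.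

B: What would one expect from the structures alone?

A: The forecaster judged both breaking bonds to be weak. It reasoned that a link between two carbonyl carbons would be fragile. It expected the ester group and the bromine to bring the barrier down somewhat.

B: And the energy of the whole step?

A: The forecaster thought the very stable triple bond of carbon monoxide would help. It reasoned that two strong bonds would be traded for a ketene and carbon monoxide, and it expected a mildly endothermic electronic reaction energy.

B: Then let us turn to the calculation. What convention applies?

A: Throughout, energies are given in electronic energy at ωB97M-V/def2-TZVP//B3LYP-D3(BJ)/def2-SVP in the gas phase, unless something else is named, and a barrier is counted from the reactant at its lowest located minimum.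

B: How high is the saddle point?

A: The calculation finds a 21.3 kcal/mol barrier in electronic energy above the reactant at its lowest located minimum at ωB97M-V/def2-TZVP//B3LYP-D3(BJ)/def2-SVP in the gas phase.

B: The blind forecast of 30.0 kcal/mol for the barrier in electronic energy above the reactant at its lowest located minimum at ωB97M-V/def2-TZVP//B3LYP-D3(BJ)/def2-SVP in the gas phase lies 8.7 kcal/mol over the calculated value.

B: Now add the zero-point energy.

A: That step brings an 18.7 kcal/mol barrier in electronic energy with zero-point energy above the reactant at its lowest located minimum at ωB97M-V/def2-TZVP//B3LYP-D3(BJ)/def2-SVP in the gas phase.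

B: Enthalpy?

A: Enthalpy comes to a 19.4 kcal/mol barrier in enthalpy above the reactant at its lowest located minimum at ωB97M-V/def2-TZVP//B3LYP-D3(BJ)/def2-SVP in the gas phase.

B: And free energy?

A: The harmonic treatment yields a 17.3 kcal/mol barrier in free energy (harmonic, 1 atm) above the reactant at its lowest located minimum at ωB97M-V/def2-TZVP//B3LYP-D3(BJ)/def2-SVP in the gas phase.

B: What does the treatment of low modes after Grimme do?

A: It places the entropy of each vibration between that of a harmonic oscillator and that of a free rotor, with softer vibrations standing closer to the rotor, while zero-point energy and enthalpy stay harmonic.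

B: What number comes from it?

A: This treatment yields a 17.8 kcal/mol barrier in free energy (low modes after Grimme, 1 atm) above the reactant at its lowest located minimum at ωB97M-V/def2-TZVP//B3LYP-D3(BJ)/def2-SVP in the gas phase.

B: And the standard state?

A: Switching it in the harmonic case gives a 17.3 kcal/mol barrier in free energy (harmonic, 1 M) above the reactant at its lowest located minimum at ωB97M-V/def2-TZVP//B3LYP-D3(BJ)/def2-SVP in the gas phase.

A: Switching it with the low modes treated after Grimme gives a 17.8 kcal/mol barrier in free energy (low modes after Grimme, 1 M) above the reactant at its lowest located minimum at ωB97M-V/def2-TZVP//B3LYP-D3(BJ)/def2-SVP in the gas phase.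

B: Where does the step lead?

A: The path ends with a reaction energy in electronic energy between the minima at the two ends of the path at ωB97M-V/def2-TZVP//B3LYP-D3(BJ)/def2-SVP in the gas phase that comes to 0.8 kcal/mol.

A: The calculation also has a reaction energy in electronic energy between the separate, relaxed molecules of the two sides at ωB97M-V/def2-TZVP//B3LYP-D3(BJ)/def2-SVP in the gas phase that comes to 1.1 kcal/mol.

A: Beside these stands a reaction energy in electronic energy between the minima at the two ends of the path at B3LYP-D3(BJ)/def2-SVP in the gas phase that comes to 5.7 kcal/mol.

B: The blind forecast of 7.0 kcal/mol for the reaction energy in electronic energy between the separate, relaxed molecules of the two sides at ωB97M-V/def2-TZVP//B3LYP-D3(BJ)/def2-SVP in the gas phase lies 5.9 kcal/mol over the calculated value.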